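What is there to go on at the start? Only a drawing: `C[Se@:9](=[O:2])[C@:3](C)(Cc1cccnc1)[CH3:4]>>C[Se:9][OH:2].C[C:3](Cc1cccnc1)=[CH2:4]`. The step drawn here, read from left to right, is a selenoxide syn elimination. The forecaster pictured O2 reaching across to H4 on the methyl carbon C4. Now the structures themselves. C3 carries Se9, C4, a second methyl group and a pyridylmethyl group, while Se9 carries O2 and a methyl group of its own. Reading the two sides of the drawing against each other, H4-O2 forms, H4-C4 breaks, C3-Se9 breaks, Se9-O2 drops to a single bond, and C4-C3 rises to a double bond.

What would set the height of the barrier? The forecaster reasoned that a fully substituted C3 would have a weakened bond to selenium. It reasoned that the planar alkene carbon forming at C3 should pull the barrier down as well. The forecaster judged the pyridyl ring to be a spectator with a small inductive pull. The forecaster argued that the basic oxygen would supply a strong driving force. It concluded with a single figure for the barrier.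

What about the geometry at the top of the climb? The forecaster reasoned that H4 would move a short distance and that the heavier C3-Se9 bond would stretch slowly. It committed to one stretched length for each of the two breaking bonds. The forecaster judged that neither bond would be near its product distance. It concluded that the transition state would be central.

The first thing to establish is that a true saddle point exists. The optimised structure has a single imaginary frequency of 855i cm-1. What moves in that mode? Of the stretching of the three forming and breaking bonds in the imaginary mode, H4-O2 makes up 57%. Of the stretching of the three forming and breaking bonds in the imaginary mode, H4-C4 makes up 42%, and of the stretching of the three forming and breaking bonds in the imaginary mode, C3-Se9 makes up 1%. What dihedral relates the migrating hydrogen to the selenium? The same structure has an angle H4-C4-C3-Se9 of 7° at the transition state.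

How far has the bond from carbon to the migrating hydrogen stretched? The calculation starts from H4-C4 at 1.10 Å at the reactant end of the path and arrives at H4-C4 at 1.28 Å at the transition state. The forecast of 1.35 Å for H4-C4 is 0.07 Å longer than the calculated value and counts as a hit.

And the bond to selenium? Here the computed path runs from C3-Se9 at 2.05 Å at the reactant end of the path to C3-Se9 at 2.57 Å at the transition state. The forecast of 2.35 Å for C3-Se9 is 0.22 Å shorter than the calculated value.

What of the bond that is being made? The optimised structures have H4-O2 at 1.34 Å, and then H4-O2 at 0.98 Å at the product end of the path.

Distances leave a question open, since each bond has its own scale: how far has each one come in terms of bonding? Bond orders are Wiberg bond orders in the IAO basis and charges are IAO charges, at B3LYP-D3(BJ)/def2-SVP. The three bonds in play carry a bond order of 0.36 for H4-O2 at the transition state, a bond order of 0.54 for H4-C4 and a bond order of 0.40 for C3-Se9, and C4-C3 shows a bond order of 1.30 for C4-C3. H4-O2 has made 42% of its change in bond order. H4-C4 has made 44% of its change in bond order. C3-Se9 has made 49% of its change in bond order. On average the three forming and breaking bonds stand at 45% of their change in bond order, and the calculation adds a synchronicity of 0.95 at the transition state. At the transition state, H4-C4 and H4-O2 are about equally far along, and along the path H4-C4 and H4-O2 change together. As for the look of the saddle point as a whole, the blind forecast that the transition state would be central holds: the saddle point is central. Along the path the bonds change in one stage.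

Where does the charge go on the way up? Se9 stands at a charge of 1.04 e on Se9 at the reactant end of the path and then at a charge of 0.66 e on Se9 at the transition state. O2 pairs a charge of -0.88 e on O2 at the reactant end of the path with a charge of -0.72 e on O2 at the transition state. C3 pairs a charge of -0.07 e on C3 at the reactant end of the path with a charge of 0.06 e on C3 at the transition state.

That leaves the energies, and their terms have to be fixed beforehand. The level is B3LYP-D3(BJ)/def2-TZVP//B3LYP-D3(BJ)/def2-SVP in the gas phase, the energies are given in electronic energy and a barrier is counted from the minimum at the reactant end of the path, unless something else is named. How much does the whole step release? The calculation finds a reaction energy of -7.3 kcal/mol between the minima at the two ends of the path, in electronic energy at B3LYP-D3(BJ)/def2-TZVP//B3LYP-D3(BJ)/def2-SVP in the gas phase. Does the surrounding medium matter for the climb? The barrier, counted from the reactant at its lowest located minimum, moves by 0.5 kcal/mol on the way from the gas phase into the SMD (solvation model based on density) continuum model of acetonitrile, at B3LYP-D3(BJ)/def2-SVP, in electronic energy: the two values count as about the same. At the other end of the two media, the barrier, counted from the reactant at its lowest located minimum, moves by 0.3 kcal/mol on the way from the gas phase into the SMD (solvation model based on density) continuum model of toluene, at B3LYP-D3(BJ)/def2-SVP, in electronic energy: the two values count as about the same. How high is the climb itself, and how far does the answer depend on the method? Level after level on the same structures (the saddle point and the minima on both sides, from B3LYP-D3(BJ)/def2-SVP), the barrier in electronic energy above the minimum at the reactant end of the path in the gas phase reads 16.1 kcal/mol at B3LYP-D3(BJ)/def2-SVP, 18.4 kcal/mol at B3LYP-D3(BJ)/6-31G(d), 22.8 kcal/mol at M06-2X/6-31G(d), 20.3 kcal/mol at PBE0-D3(BJ)/def2-TZVP and 18.6 kcal/mol at B3LYP-D3(BJ)/def2-TZVP. The blind forecast of 19.0 kcal/mol for the barrier in electronic energy above the minimum at the reactant end of the path at B3LYP-D3(BJ)/def2-TZVP//B3LYP-D3(BJ)/def2-SVP in the gas phase lies 0.4 kcal/mol over the calculated value and counts as a hit.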